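`CC(C)(C)O[C@:1]1(C)[CH:3]=[CH:9][CH2:7]1>>CC(C)(C)O/[C:1](C)=[CH:3]/[CH:9]=[CH2:7]`

`C[C@@:1]1(Oc2ccccc2)[CH:3]=[CH:9][CH2:7]1>>C/[C:1](Oc1ccccc1)=[CH:3]\[CH:9]=[CH2:7]`

The pair shown is made of two reactions of a single class: each time, from left to right as drawn, an electrocyclic ring opening of a cyclobutene.

A single group separates the two reactions: the tert-butoxy member bears a tert-butoxy group where the phenoxy member bears a phenoxy group. The left-hand side of each reaction is a four-membered carbon ring with one double bond, and one ring atom carries the exchanged group and a methyl group. The right-hand side of each reaction is an open chain of four carbon atoms with two double bonds. The bond changes are alike for both members. C1-C7 breaks, and the ring is gone. C1-C3 rises to a double bond, and C9-C7 rises to a double bond; these two double bonds stand on the right-hand side alone. C3-C9 drops to a single bond. The exchanged group is attached through its oxygen atom to C1 on both sides, so it stands directly on an atom whose bonds change. On the left-hand side, C1 is the ring atom bonded to C3 and C7; on the right-hand side, it is the chain carbon doubly bonded to C3. C9 and C7 lie further off from the group.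

Reaction energies are ranked with their signs, the more negative being the lower, and not ranked at 1.0 kcal/mol or less apart; what is compared throughout is the electronic reaction energy at B3LYP-D3(BJ)/def2-SVP; in the solvent model no structure is relaxed again: reactants and products stand as optimised in the gas phase; right-hand side less left-hand side, taken between the reactant and the product, each at its lowest located minimum: that is either member's reaction energy.

The tert-butoxy member has a reaction energy of -17.7 kcal/mol in the gas phase, the phenoxy member one of -15.6 kcal/mol; the two differ by 2.1 kcal/mol, with the tert-butoxy member the lower.

The tert-butoxy member's reaction energy in a conductor-like polarizable continuum model of acetonitrile amounts to -18.7 kcal/mol, the phenoxy member's to -15.8 kcal/mol; the two differ by 2.9 kcal/mol, with the tert-butoxy member the lower.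

Run the phenoxy member's reaction forwards and the tert-butoxy member's backwards, on paper: the energy of that exchange is the phenoxy member's reaction energy less the tert-butoxy member's.

From the gas phase to the conductor-like model of acetonitrile, -1.0 kcal/mol is the shift of the tert-butoxy member's reaction energy and -0.2 kcal/mol that of the phenoxy member's; the difference between the two changes by 0.8 kcal/mol, from +2.1 kcal/mol to +2.9 kcal/mol.

The count for this class covers 177 pairs built from 120 reactions: a pair's difference changes by a median of 0.3 kcal/mol, against 0.6 kcal/mol for a reaction energy alone, both as sizes; in eight pairs out of ten the change is 0.7 kcal/mol or less; a lower member can be named in the gas phase in 114 pairs: in the conductor-like model of acetonitrile the same member is lower in 107, the other in none, and the call is too close in 7; the pairs counted for the class include this pair.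

If a pair is a new one of this class, take the difference as it stands in the gas phase and use that value in the conductor-like model of acetonitrile: eight pairs out of ten stay within 0.7 kcal/mol; the ranking is kept in 107 of 114 ranked pairs; for a single reaction energy the median shift is 0.6 kcal/mol: at least twice a difference's 0.3 kcal/mol; the 0.7 kcal/mol reflects how the differences scatter, not how accurate the continuum model is.

In this pair the difference changes by 0.8 kcal/mol, outside the rule's 0.7 kcal/mol; and the tert-butoxy member keeps the lower reaction energy from the gas phase to the conductor-like model of acetonitrile.

How often such an estimate holds was counted on some computed cases of the class; for further cases it may hold less often.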